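Which bonds have to be made and broken, by atom label, in `C[C@@H:1]1[C:8](C(F)(F)F)=[CH:9][CH2:3][S:7]1(=O)=O>>C/[CH:1]=[C:8](\C(F)(F)F)[CH:9]=[CH2:3].O=[S:7]=O`, and what sits at each reacting atom? As drawn, from left to right, this step is a cheletropic loss of sulfur dioxide from a 3-sulfolene to a diene.

C1-S7 and C3-S7 are the two bonds to break, and no new bond joins atoms that are unbonded in the reactant. Three bonds between carbons change their order: C1-C8 rises to a double bond, C9-C3 rises to a double bond, and C8-C9 drops to a single bond.

The reactant `C[C@@H:1]1[C:8](C(F)(F)F)=[CH:9][CH2:3][S:7]1(=O)=O` is a ring of five atoms, running S7, C1, C8, C9, C3 and back to S7, with sulfur as its one atom that is not carbon. S7 carries two oxygens, each doubly bonded, and its two remaining bonds go to C1 and C3. C1 is the one stereocentre as drawn: beside its ring bonds it bears a methyl group and one hydrogen. C8 bears the trifluoromethyl group and no hydrogen, and it is joined to C9 by the one carbon-carbon double bond of the ring. C9 carries one hydrogen. C3 is a methylene carbon between C9 and S7. The drawn structure has no formal charge on any atom.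

S7 departs with both its oxygens as sulfur dioxide, `O=S=O`. In the diene `[CH2:3]=[CH:9]/[C:8](=[CH:1]/C)C(F)(F)F` the four carbons C1, C8, C9 and C3 stand in an open chain with two carbon-carbon double bonds. C1 is now an alkene carbon and no stereocentre, C3 is a terminal methylene end, and as drawn the methyl group on C1 and the trifluoromethyl group on C8 stand cis across C1-C8.

B3LYP-D3(BJ)/def2-SVP for energies, geometries and harmonic frequencies alike, an ideal gas at 298.15 K and 1 atm; in this class one molecule passes through the saddle point, and barriers count from the reactant at its lowest located minimum. A Gibbs free energy of activation adds to the electronic barrier the changes in zero-point energy, thermal enthalpy and, times minus the temperature, entropy. This reaction's barrier: 20.4 kcal/mol in electronic energy, 17.0 kcal/mol in free energy; the correction is -3.4 kcal/mol. The entropy term alone comes to -1.6 kcal/mol: a single molecule keeps its translation and nearly all its rotation on the way to the saddle point. 488 reactions counted for the class: a median correction of -2.6 kcal/mol, four in five between -3.3 kcal/mol and -1.8 kcal/mol; here it lies under that range. Among these reactions a correction of -2.6 kcal/mol brought the electronic barrier to the one in free energy, within a margin of 0.8 kcal/mol, in at least four cases in five. What the median correction gives here, 17.8 kcal/mol, misses the computed 17.0 kcal/mol by 0.8 kcal/mol: inside the margin; the margin is the longer of that range's two sides from the median, so a reaction beyond the end nearer the median can still lie inside it. On the same geometries the more reliable ωB97M-V/def2-TZVP gives this step an electronic barrier of 33.5 kcal/mol.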